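The cyanomethyl member is `C[C:7](C)=[N+:2](CC#N)[B-:6](F)(F)[CH2:1][CH:3]=[CH2:4]>>C[C:7](C)([CH2:4][CH:3]=[CH2:1])[N:2](CC#N)[B:6](F)F`, and the methyl member is `C[N+:2]([B-:6](F)(F)[CH2:1][CH:3]=[CH2:4])=[C:7](C)C>>C[N:2]([B:6](F)F)[C:7](C)(C)[CH2:4][CH:3]=[CH2:1]`.

The two reactions drawn here belong to one class: read from left to right, each is a transfer of the allyl group from boron to the imine carbon within the adduct of an allylborane with an imine, over a ring of six, giving an aminoborane.

The single change between the two structures lies on N2: the cyanomethyl member carries a cyanomethyl group there, a methylene bearing a cyano group, and the methyl member carries a methyl group. Everything else in the two drawings is identical. Each reactant has N2 joined by a double bond to C7, which bears two methyl groups, and by a single bond to B6, which bears two fluorine atoms and the allyl chain C1, C3, C4. N2 carries a formal positive charge and B6 a formal negative charge. In both members the new bond C4-C7 forms, joining the terminal alkene carbon to C7, and C1-B6 breaks. C3-C1 rises to a double bond, while C4-C3 and N2-C7 each drop to a single bond. N2 belongs to neither C4-C7 nor C1-B6, and it stands next to C7 and B6, one end of each. Each product is a neutral aminoborane. In it, N2 is bonded to its varied group, to B6, which has two fluorine atoms as its other neighbours, and to C7, which bears the two methyl groups and the allyl chain through C4. C1 is the terminal alkene carbon of that chain.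

Two barriers that lie 1.0 kcal/mol or less apart count as too close to call; every barrier below is an electronic energy in the gas phase; the energies at both levels rest on the geometries optimised at B3LYP-D3(BJ)/def2-SVP; for either member a barrier is the height above the reactant at its lowest located minimum. Each member's transition state is a boat; the chair paths are not compared here.

The barriers at B3LYP-D3(BJ)/def2-SVP are 16.9 kcal/mol for the cyanomethyl member and 18.4 kcal/mol for the methyl member: the cyanomethyl member has the lower barrier, by 1.5 kcal/mol.

At B3LYP-D3(BJ)/def2-TZVP the calculation gives 18.5 kcal/mol for the cyanomethyl member and 19.9 kcal/mol for the methyl member; the cyanomethyl member's is the lower by 1.4 kcal/mol.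

From B3LYP-D3(BJ)/def2-SVP to B3LYP-D3(BJ)/def2-TZVP the cyanomethyl member's barrier moves by +1.6 kcal/mol and the methyl member's by +1.5 kcal/mol; the methyl member's barrier less the cyanomethyl member's makes a gap of +1.5 kcal/mol before the change and of +1.4 kcal/mol after, a move of 0.1 kcal/mol.

Over 101 counted pairs, made of 97 reactions of this class, a barrier's move has a median size of 1.5 kcal/mol, a gap's move one of 0.3 kcal/mol, and eight of ten gaps move by no more than 0.5 kcal/mol; among the 71 pairs with a called gap at B3LYP-D3(BJ)/def2-SVP the order is the same at B3LYP-D3(BJ)/def2-TZVP for 66, the other way round for none and too close to call for 5; this pair is one of those counted.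

Turning to a further pair of the class, the gap at B3LYP-D3(BJ)/def2-TZVP is usually found within 0.5 kcal/mol of the gap at B3LYP-D3(BJ)/def2-SVP; against a gap's 0.3 kcal/mol, a barrier's own median move is 1.5 kcal/mol: twice as much or more; how true either level is lies outside these numbers.

This pair's own move of the gap, 0.1 kcal/mol, lies within the 0.5 kcal/mol that covers eight cases of ten; the cyanomethyl member has the lower barrier at B3LYP-D3(BJ)/def2-SVP and at B3LYP-D3(BJ)/def2-TZVP alike: the order holds.

How often such an estimate holds was counted on some computed cases of the class; for further cases it may hold less often.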